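We begin with the groups next to the metal, and we put the whole step on the board: `COCCOc1ccc(-c2nc3ccc(OCC4CC4)nn3[c:1]2[Br:3])cc1.[Cu:2]<-1(<-[n]2c(cccc2)-c2[n]1cccc2)[N:4]1CCCC1=O>>[Cu:2]<-1([Br:3])([N:4]2C(CCC2)=O)(<-[n]2ccccc2-c2[n]1cccc2)[c:1]1c(nc2n1nc(OCC1CC1)cc2)-c1ccc(OCCOC)cc1`. In the starting complex Cu2 bears bipyridine and a deprotonated pyrrolidinone. The bipyridine holds Cu2 through both of its ring nitrogens, and N4 is the ring nitrogen of the five-membered lactam, bonded to its carbonyl carbon. Behind coordinates and energies stands OrbMol v2, which is a neural network potential. Now we read the partner, a fused bicycle in which a five-membered imidazole ring shares an edge with a six-membered pyridazine ring. C1 sits in the five-membered ring and carries Br3. Its neighbours are a ring nitrogen at the fusion and the ring carbon bearing a phenyl ring, which has a methoxyethoxy group at its para position. A cyclopropylmethoxy group sits on the pyridazine ring. What happens here is an oxidative addition of an aryl halide to a neutral copper complex. As the drawing has it, Cu2-C1 and Cu2-Br3 form, and C1-Br3 breaks. The bipyridine and N4 stay on Cu2 in the end drawing, and we mark Cu2, C1 and Br3 as the atoms to watch.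

The drawing leaves some questions open. Do the partners begin apart or together? The two molecules lie together as one complex at the start. Does the aryl bromide already hold the metal at the outset? At the start the aryl halide lies beside the complex and is not bound to Cu2, so the barrier holds its whole approach. Which spin state do we assign? All three points were calculated as singlets.

Now we follow the atoms from the outset to the finish. How far does the breaking bond stretch? C1-Br3 passes from 1.86 Å through 2.20 Å at the top to 2.89 Å. How does the metal take up the carbon? At the top Cu2-C1 is 2.05 Å, at the finish 1.87 Å. And the bromine? At the top Cu2-Br3 is 2.40 Å, at the finish 2.31 Å. What angle does the metal open between these incoming atoms? The angle C1-Cu2-Br3 is 59° at the top and 87° at the finish. How does the lactam nitrogen respond? At the top Cu2-N4 is 1.96 Å, at the finish 1.89 Å. At the top the angle N4-Cu2-C1 is 93°, at the finish 84°.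

We turn to the energies. OrbMol v2 imitates ωB97M-V/def2-TZVPD, and a small network trained at this level on similar steps corrected its electronic energies. The electronic energies hold no zero-point energy. The scale is gas-phase electronic energy, from the starting form, unless noted. From the outset the step demands a climb of 29.3 kcal/mol in electronic energy to the saddle point, and the thermal count gives a free energy barrier of 28.2 kcal/mol at 298 K and one atmosphere (low modes treated after Grimme). The barrier is counted from one arrangement and conformer of the partners, and a lower one is not ruled out. The step ends 20.7 kcal/mol above its start in electronic energy. The correction enters the electronic energy only, and the thermal terms are the potential's own. On that footing, the free energy of the step at 298 K comes to 19.0 kcal/mol. Copper holds one nitrogen of the chelating ligand only loosely at the end of this step.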